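`CN1[CH2:6][C:1](OC(F)(F)F)=[C:5](C)[CH2:8]1>>Cn1[cH:6][c:1](OC(F)(F)F)[c:5](C)[cH:8]1.[H][H]`

`CC(C)[C:1]1=[C:5](C)[CH2:8]N(C)[CH2:6]1>>CC(C)[c:1]1[c:5](C)[cH:8]n(C)[cH:6]1.[H][H]`

Each of the two reactions drawn here, read from left to right, is a loss of dihydrogen from a five-membered ring (a 1,4-elimination across the ring).

What stays the same in both reactions is the frame: a five-membered ring of one nitrogen and four carbons, with a methyl group on the nitrogen. The methylene carbons C6 and C8 flank that nitrogen, and C1 and C5 are joined by the ring's one double bond. C5 bears a methyl group in both reactants. The trifluoromethoxy member and the isopropyl member undergo the same change of bonds: H6-C6 and C8-H8 break, and the new bond H6-H8 forms between the two hydrogens released from the ring. Within the ring, C1-C5 drops to a single bond, while C6-C1 and C5-C8 each rise to a double bond. The one group that differs stands on C1: the trifluoromethoxy member has a trifluoromethoxy group there, joined through its oxygen, and the isopropyl member has an isopropyl group, joined through its central carbon. C1 itself belongs to none of the bonds that form or break; it stands next to C6, which loses H6, and two bonds from C8, which loses H8. The products are dihydrogen and, in each member, a pyrrole with a methyl group on nitrogen, a methyl group on C5 and the member's own group on C1.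

No lower barrier is named where the two lie within 1.0 kcal/mol; the zero of both barriers is the reactant at its lowest located minimum; the numbers compared are electronic energies at B3LYP-D3(BJ)/def2-SVP; each structure is the one optimised in the gas phase, with the solvent model added by a single-point calculation.

The trifluoromethoxy member comes to a barrier of 47.6 kcal/mol in the gas phase, the isopropyl member to one of 46.3 kcal/mol, a gap of 1.3 kcal/mol with the isopropyl member as the lower.

For the trifluoromethoxy member the barrier in a conductor-like polarizable continuum model of toluene is 47.0 kcal/mol, for the isopropyl member it is 45.7 kcal/mol; the gap is 1.3 kcal/mol, and the lower barrier is the isopropyl member's.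

With the change of medium the trifluoromethoxy member's barrier moves by -0.6 kcal/mol and the isopropyl member's by -0.6 kcal/mol: taken as the isopropyl member's barrier less the trifluoromethoxy member's, the gap is -1.3 kcal/mol before the change and after, the same to the tenth.

With 245 pairs of 213 reactions of this class counted, by size, the median move is 0.3 kcal/mol for a barrier and 0.1 kcal/mol for a gap, and eight gaps of ten move by 0.1 kcal/mol or less; of the 72 pairs whose gap is called in the gas phase, the order in the conductor-like model of toluene is the same in 64, the reverse in none and too close to call in 8; the count takes in this pair too.

If a further pair of this class is in question, what the gap is in the gas phase serves as the estimate in the conductor-like model of toluene, and eight of ten stay within 0.1 kcal/mol of that; a single barrier is another matter: its median move, 0.3 kcal/mol, is at least twice the gap's, 0.1 kcal/mol; what is counted is what the change of medium does to a pair's gap, not the error of the continuum model.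

This pair's own move of the gap, 0.0 kcal/mol, lies within the 0.1 kcal/mol that covers eight cases of ten; the isopropyl member has the lower barrier in the gas phase and in the conductor-like model of toluene alike: the order holds.

How often such an estimate holds was counted on some computed cases of the class; for further cases it may hold less often.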